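I start from the bonds in `CS(=O)(=O)[N:4]=[N+:7]=[N-:6].C/[CH:2]=[CH:1]/CO>>CS(=O)(=O)[N:4]1[N:7]=[N:6][C@@H:1](CO)[C@@H:2]1C`. N4-C2 forms. N6-C1 forms. C2-C1 drops to a single bond, and N4-N7 drops to a single bond. The sulfonyl group stays on N4, the methyl group stays on C2, and the hydroxymethyl group stays on C1. I count the ring of the product: N4, N7, N6, C1 and C2, five atoms. The step drawn here, read from left to right, is a 1,3-dipolar cycloaddition of an azide to an alkene.

Now I want the climb to the saddle point. What do I quote as its height? Which kind of energy, which zero, which level? How far does the number move when I change one of these, and which way? I fix a convention before I touch a number. Energies are given in electronic energy at ωB97M-V/def2-TZVP//B3LYP-D3(BJ)/def2-SVP in the gas phase and a barrier is counted from the separated molecules, unless something else is named. On that footing, the calculation has a barrier that comes to 18.3 kcal/mol in electronic energy above the separated molecules at ωB97M-V/def2-TZVP//B3LYP-D3(BJ)/def2-SVP in the gas phase.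

I take the kinds of energy one at a time. For this saddle point I now have a barrier that comes to 19.5 kcal/mol in electronic energy with zero-point energy above the separated molecules at ωB97M-V/def2-TZVP//B3LYP-D3(BJ)/def2-SVP in the gas phase.

The enthalpy of activation is the heat content of the saddle point minus that of the separated reactants, with zero-point and thermal energy included. The calculation places a barrier that comes to 18.9 kcal/mol in enthalpy above the separated molecules at ωB97M-V/def2-TZVP//B3LYP-D3(BJ)/def2-SVP in the gas phase.

Now free energy, in its harmonic form. I write down a barrier that comes to 32.3 kcal/mol in free energy (harmonic, 1 atm) above the separated molecules at ωB97M-V/def2-TZVP//B3LYP-D3(BJ)/def2-SVP in the gas phase. Then I change the treatment of the low modes, and I get a barrier that comes to 33.0 kcal/mol in free energy (low modes after Grimme, 1 atm) above the separated molecules at ωB97M-V/def2-TZVP//B3LYP-D3(BJ)/def2-SVP in the gas phase. The standard state is the next switch. Back in the harmonic form, I note a barrier that comes to 30.4 kcal/mol in free energy (harmonic, 1 M) above the separated molecules at ωB97M-V/def2-TZVP//B3LYP-D3(BJ)/def2-SVP in the gas phase. With both switches made, I reach a barrier that comes to 31.1 kcal/mol in free energy (low modes after Grimme, 1 M) above the separated molecules at ωB97M-V/def2-TZVP//B3LYP-D3(BJ)/def2-SVP in the gas phase.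

I keep the geometries and turn to the level. For this pair of molecules, one set of structures, the saddle point and the minima on both sides as optimised at B3LYP-D3(BJ)/def2-SVP, gives a barrier in electronic energy above the separated molecules in the gas phase of 10.4 kcal/mol at B3LYP-D3(BJ)/def2-SVP, 14.8 kcal/mol at B3LYP-D3(BJ)/def2-TZVP, 15.9 kcal/mol at ωB97X-D/6-311+G(d,p), 20.0 kcal/mol at ωB97X-D/def2-TZVP and 18.3 kcal/mol at ωB97M-V/def2-TZVP. I take the geometry's own level as my reference. Against it, going from B3LYP-D3(BJ)/def2-SVP to B3LYP-D3(BJ)/def2-TZVP//B3LYP-D3(BJ)/def2-SVP, in electronic energy in the gas phase, raises the barrier, counted from the separated molecules, by 4.4 kcal/mol. On the same reference, going from B3LYP-D3(BJ)/def2-SVP to ωB97X-D/6-311+G(d,p)//B3LYP-D3(BJ)/def2-SVP, in electronic energy in the gas phase, raises the barrier, counted from the separated molecules, by 5.5 kcal/mol. I make one comparison more: going from B3LYP-D3(BJ)/def2-SVP to ωB97X-D/def2-TZVP//B3LYP-D3(BJ)/def2-SVP, in electronic energy in the gas phase, raises the barrier, counted from the separated molecules, by 9.6 kcal/mol.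

Where does the step lead? The path shows a -27.8 kcal/mol reaction energy in electronic energy between the minima at the two ends of the path at ωB97M-V/def2-TZVP//B3LYP-D3(BJ)/def2-SVP in the gas phase. The step shows a -22.5 kcal/mol reaction energy in electronic energy between the minima at the two ends of the path at B3LYP-D3(BJ)/def2-SVP in the gas phase.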